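Let us begin at the reactant end of the path, with both molecules exactly as drawn and every bond where the drawing puts it, and read the reaction across the arrow: `c1cncc([N+:6]#[C-:2])c1.Cl[c:9]1[n:4][n:8][c:5](Cl)[n:11][n:1]1>>Cl[C@:9]12[C:2](=[N:6]c3cccnc3)[C@:5](Cl)([N:8]=[N:4]1)[N:11]=[N:1]2`. You have two molecules on the left. One is a pyridine ring that carries an isocyanide group. In that group N6 is bonded to the ring and carries the formal plus charge, and it is triple-bonded to C2, the terminal carbon, which carries the formal minus charge. The other molecule is a ring of six atoms, four nitrogens and two carbons, and each of the two carbons carries a chlorine. Those carbons are C9 and C5, and you can walk round the ring from C9 through N4, N8, C5, N11 and N1 back to C9.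

Now look to the right of the arrow. Two bonds form, C2-C9 and C2-C5, and C2 becomes a bridge of one atom between C9 and C5. C2-N6 goes from the triple bond on the left to a double bond on the right, and N6 keeps the pyridine ring. In the old ring, N1-N11 and N8-N4 rise to double bonds, while C9-N1, C9-N4, N11-C5 and C5-N8 drop to single bonds. Both chlorines stay on their carbons, and no atom leaves.

What kind of step is this? The step drawn here, read from left to right, is a [4+1] cycloaddition of an isocyanide to a 1,2,4,5-tetrazine. What energies are we working with? The level is B3LYP-D3(BJ)/def2-SVP in the gas phase, the energies are given in electronic energy and a barrier is counted from the complex of the two partners, unless something else is named. And what does a bond order mean in what comes next? Bond orders are Wiberg bond orders in the IAO basis and charges are IAO charges. Along the path the bonds change in one stage.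

Follow C2 now, and read its distances to C9 and C5: the point at 24% of the stretch of the path in which the bonds change has an electronic energy at B3LYP-D3(BJ)/def2-SVP in the gas phase of 13.4 kcal/mol above the complex of the two partners, with 2.38 Å for C2-C9 (bond order 0.12), 2.38 Å for C2-C5 (0.12). How high is the barrier? The calculation finds a 19.3 kcal/mol barrier at B3LYP-D3(BJ)/def2-SVP in the gas phase, in electronic energy, above the complex of the two partners. Beside it stands a 20.9 kcal/mol barrier at ωB97M-V/def2-TZVP//B3LYP-D3(BJ)/def2-SVP in the gas phase, in electronic energy, above the complex of the two partners. Where does the transition state lie? Judged by how far the bond changes have come at the transition state, 43% on average (under 40% early, over 60% late), the transition state is central; the per cent of the stretch says where it lies on the way, which is another measure. And where on the stretch, counted in per cent? 44% of the stretch of the path in which the bonds change lies before the transition state.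

Now look at C2-C9 and C2-C5 again: the point at 75% of the stretch of the path in which the bonds change has an electronic energy at B3LYP-D3(BJ)/def2-SVP in the gas phase of 9.6 kcal/mol above the complex of the two partners, with 1.63 Å for C2-C9 (bond order 0.76), 1.69 Å for C2-C5 (0.73). The path goes on beyond the point at 75% of that stretch: the energy there is still 6.1 kcal/mol above the minimum at the product end of the path. The calculation gives a 3.5 kcal/mol reaction energy at B3LYP-D3(BJ)/def2-SVP in the gas phase, in electronic energy, between the minima at the two ends of the path.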